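The bonds to be broken and made stand in the reaction `O=C(C(F)(F)F)[C:3]1=[CH:8][CH:1]=[CH:10][CH2:4][S:9](=O)(=O)[CH2:2]1>>O=C(C(F)(F)F)[C:3](/[CH:8]=[CH:1]\[CH:10]=[CH2:4])=[CH2:2].O=[S:9]=O`: C4-S9 and C2-S9 break, and every new double bond on the right lies between carbon atoms that are neighbours on the left. The step drawn here, read from left to right, is a cheletropic loss of sulfur dioxide from a 2,7-dihydrothiepine 1,1-dioxide to a hexa-1,3,5-triene whose middle double bond is cis along the chain. The reactant `O=C([C:3]1=[CH:8][CH:1]=[CH:10][CH2:4][S:9](=O)(=O)[CH2:2]1)C(F)(F)F` is a seven-membered ring of six carbon atoms and one sulfur atom, running S9, C2, C3, C8, C1, C10, C4 and back to S9. S9 carries two oxygen atoms, each by a double bond, and its two ring partners, C2 and C4, are both methylene carbons. C3 bears a ketone carbonyl group, whose carbon in turn holds a trifluoromethyl group; C8, C1 and C10 each bear one hydrogen atom. The ring as drawn has two carbon-carbon double bonds. C8-C3 drops to a single bond. C10-C1 drops to a single bond. C1-C8 rises to a double bond, C4-C10 rises to a double bond, and C3-C2 rises to a double bond. The organic product `[CH2:4]=[CH:10]/[CH:1]=[CH:8]\[C:3](=[CH2:2])C(=O)C(F)(F)F` is an open chain of six carbon atoms, C2, C3, C8, C1, C10 and C4, in which three double bonds alternate with two single bonds. C2 and C4 are its two methylene ends, and the ketone group stands on C3, an inner carbon of the chain. S9 and its two oxygen atoms make up the second product, `O=S=O`. By reaction energy is meant the difference between the separate, relaxed molecules of the two sides; electronic energies in the gas phase are used throughout; the geometries come from B3LYP-D3(BJ)/def2-SVP and stay the same at both levels. At B3LYP-D3(BJ)/def2-SVP this step's reaction energy is 16.7 kcal/mol; at ωB97M-V/def2-TZVP it is 23.1 kcal/mol; that is a shift of +6.4 kcal/mol. For this class (137 counted steps), the same change of level shifts the reaction energy by +7.2 kcal/mol in the median, by +5.3 kcal/mol to +8.6 kcal/mol in eight of ten; among those counted, this step lies inside that span. On a further step of the class, add 7.2 kcal/mol to the value at B3LYP-D3(BJ)/def2-SVP, and the result estimates its reaction energy at ωB97M-V/def2-TZVP, give or take 1.9 kcal/mol, as far as that span reaches from the median; it is the shift's spread that the margin measures: how near either level comes to the true value is another matter. On this step: 16.7 kcal/mol plus 7.2 kcal/mol gives 23.9 kcal/mol; at ωB97M-V/def2-TZVP the calculation gives 23.1 kcal/mol; the difference, 0.8 kcal/mol, is inside the margin.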